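The bonds to make and break in `[CH:9]#[N+:4][CH2-:8].COC[CH:1]=[CH2:6]>>COC[C@@H:1]1[CH2:8][N:4]=[CH:9][CH2:6]1`: C9-C6 forms, C8-C1 forms, and C6-C1 drops to a single bond; no bond breaks. Note to self: read the labels off slowly. In the nitrile ylide `[CH:9]#[N+:4][CH2-:8]` the three heavy atoms make a chain, with C9 at one end, N4 in the middle and C8 at the other end. C9 carries one hydrogen and a triple bond to N4. N4 has the formal plus charge, and C8 is a methylene end with the formal minus charge, tied to N4 by a single bond as drawn.

The other partner, `[CH2:6]=[CH:1]COC`, is an allyl methyl ether. Its double bond runs between C1 and C6. C6 is the bare methylene end; C1 carries one hydrogen and the methoxymethyl side chain. So each end of the three-atom chain has an alkene carbon to bond to: C9 pairs with C6 and C8 pairs with C1. N4 gains no new neighbour and stays between C8 and C9.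

What comes out is `COC[C@H:1]1[CH2:6][CH:9]=[N:4][CH2:8]1`, a five-membered ring. Walk round it as drawn: C1, C8, N4, C9, C6, and back to C1. Three ring atoms come from the chain and two from the alkene. The side chain stays on C1, outside the ring.

Now atom by atom. C9 starts with a triple bond to N4 and ends with a double bond to N4 plus its new single bond to C6. C8 keeps its two hydrogens and its single bond to N4, and gains C1 as a neighbour. C6 keeps its two hydrogens and ends up as a ring methylene between C9 and C1. C1 becomes a stereocentre, bearing hydrogen, the side chain, C8 and C6. The formal charges of the chain are gone in the product, where N4 is neutral.

The question left is how high the barrier to this ring closure is.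

Each number in a solvent rests on single points at the gas-phase geometries, in electronic energy at B3LYP-D3(BJ)/def2-SVP, and is set against the gas phase; the barrier is counted from the complex of the two partners; up to 0.5 kcal/mol counts as about the same.

For this ring closure the calculation gives a barrier of 8.2 kcal/mol in the gas phase.

In acetonitrile the conductor-like model raises the barrier by 1.9 kcal/mol and SMD raises it by 1.9 kcal/mol.

In toluene the conductor-like model raises the barrier by 1.0 kcal/mol and SMD raises it by 0.8 kcal/mol.

Acetonitrile leaves the barrier 0.9 kcal/mol above where toluene leaves it, both in the conductor-like model.

The charges are IAO charges.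

The labelled atoms are C9, N4 and C8 of the ylide chain and C1 and C6 of the alkene as drawn, and at them C9-C6 and C8-C1 form while C6-C1 drops to a single bond.

The labelled atoms bear about as much charge, whatever its sign, at the transition state as at the reactant end of the path.

In every 100 steps computed alike whose labelled atoms bear about as much charge, signs aside, at the transition state, acetonitrile in the conductor-like model lowers the barrier in 51, raises it in 16 and leaves it about the same in 33: this step belongs to the 16 with the higher barrier; in SMD acetonitrile raises this step's barrier.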